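What happens in the step `C[C:7](=O)[N:9](C)/[CH:1]=[N:5]/C(F)(F)F>>C[C:7](=O)[N:5](C(F)(F)F)/[CH:1]=[N:9]/C`, and how high is its barrier? C7-N5 has to form and C7-N9 has to break. The step drawn here, read from left to right, is a 1,3-shift of an acyl group between the two nitrogens of an amidine. The reactant is an amidine whose carbon C1 carries one hydrogen, with a single bond to N9 and a double bond to N5. N9 bears a methyl group and, through the carbonyl carbon C7, an acetyl group. N5 bears a trifluoromethyl group as its one substituent beyond C1. C7 carries a methyl group and a doubly bonded oxygen. The product is an isomer of the reactant and again an amidine. In it, the acetyl group stands on N5, which now bears both the acetyl group and the trifluoromethyl group, while the methyl group is the one substituent of N9 beyond C1. C1-N5 drops to a single bond, and N9-C1 rises to a double bond. Every structure stays as optimised in the gas phase; a solvent model changes the energy alone; each barrier stands above the reactant at its lowest located minimum; the level is B3LYP-D3(BJ)/def2-SVP throughout, and the kind of energy is electronic. From the gas phase to a conductor-like polarizable continuum model of toluene this step's barrier goes from 41.7 kcal/mol to 42.0 kcal/mol, and the shift is +0.3 kcal/mol. Across the 86 steps counted in this class, the median shift of the barrier is -1.1 kcal/mol; eight of ten lie between -2.0 kcal/mol and -0.4 kcal/mol; this step, itself counted, lies above that span. As for a further step of this class, take 1.1 kcal/mol off its barrier in the gas phase to estimate the one in the conductor-like model of toluene, plus or minus 0.9 kcal/mol, the farthest that the span runs from its median; that margin is on the change of medium alone; at 0.9 kcal/mol the margin is over half of the median's 1.1 kcal/mol: the rule says which way the barrier shifts rather than how far. For the step at hand, 41.7 kcal/mol less 1.1 kcal/mol gives 40.6 kcal/mol, beside 42.0 kcal/mol computed in the conductor-like model of toluene, and that leaves 1.4 kcal/mol, outside the margin; without the 1.1 kcal/mol of the rule the gap is 0.3 kcal/mol, the smaller of the two: here the 1.1 kcal/mol takes the estimate further off.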